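How high is the barrier of the step in which this four-membered ring splits into two molecules, and how much room should I leave on that number for a next step of its kind?

Start with the drawing, `[H]/N=[C:6]1\[O:5][CH2:4][CH2:2]1>>[CH2:4]=[CH2:2].N=[C:6]=[O:5]`: the one group on the ring sits on C6, an imine nitrogen carrying a single hydrogen, and the ring atom next to C6 on one side is O5. The steps classed with this one are steps that start from one molecule, taken from two public data sets and computed anew; they share one pattern of bonds with it: a carbon-carbon bond breaks, a carbon-oxygen bond breaks, a carbon-carbon single bond becomes a double bond and a carbon-oxygen single bond becomes a double bond. For the class it counts which bonds change and which of them share an atom, nothing else in the molecule; no member has more than 9 non-hydrogen atoms.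

Now walk the reactant `[H]/N=[C:6]1/[CH2:2][CH2:4][O:5]1` once. Its ring runs from C6 to O5, on to C4, on to C2 and back to C6. C4 and C2 are methylene groups, each with two hydrogens; C4 is bonded to O5, and C2 is bonded to C6. The three neighbours of C6 are O5, C2 and the imine nitrogen. In the step, C6-C2 breaks and C4-O5 breaks, and these two bonds lie opposite each other in the ring. C2-C4 rises to a double bond, which gives ethene, `C=C`, with its two methylene ends. C6-O5 rises to a double bond, which gives isocyanic acid, `N=[C:6]=[O:5]`, where C6 now bears double bonds to nitrogen and to O5, and O5 is a terminal atom.

The geometries come from B3LYP-D3(BJ)/def2-SVP; the barriers, electronic energies in the gas phase, count from the minimum at the reactant end of the path. From B3LYP-D3(BJ)/def2-SVP to ωB97M-V/def2-TZVP this step's barrier goes from 53.1 kcal/mol to 56.2 kcal/mol: by +3.1 kcal/mol. For that change the class's median is +3.8 kcal/mol over 99 steps computed alike; eight of ten lie between +1.7 kcal/mol and +5.4 kcal/mol; this step lies inside that span. The barrier at ωB97M-V/def2-TZVP of a next step computed alike is estimated by its barrier at B3LYP-D3(BJ)/def2-SVP with the class's median added, give or take 2.1 kcal/mol: the sum lay that near in eight of ten or more of the steps counted. If nothing is added, this step's barrier at B3LYP-D3(BJ)/def2-SVP is 3.1 kcal/mol off the one at ωB97M-V/def2-TZVP; the sum with the median, 56.9 kcal/mol, is 0.7 kcal/mol off, within the allowance. This step is itself among the 99 steps counted.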